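Question: which bonds does the step `[N-:3]=[N+:8]=[O:6].C1CC1[CH:1]=[CH2:9]>>C1CC1[C@@H:1]1[N:3]=[N:8][O:6][CH2:9]1` make, and between which atoms?

The ring in which the bonds change holds five atoms, N3, N8 and O6 from one molecule and C1 and C9 from the other. The step drawn here, read from left to right, is a 1,3-dipolar cycloaddition of nitrous oxide to an alkene. Nitrous oxide, `[N-:3]=[N+:8]=[O:6]`, is drawn with two double bonds at N8, a negative formal charge on N3 and a positive formal charge on N8. The alkene, `C1CC1[CH:1]=[CH2:9]`, has its double bond between C1 and C9; C1 carries the cyclopropyl group and one hydrogen, and C9 is a methylene end. The product side holds one molecule, `C1CC1[C@@H:1]1[N:3]=[N:8][O:6][CH2:9]1`, with no formal charges. Two bonds are new: O6-C9 forms, joining the oxygen end to the methylene end, and N3-C1 forms, joining the nitrogen end to the carbon that bears the cyclopropyl group. No connection between atoms is gone: O6-N8 drops to a single bond, and C9-C1 drops to a single bond. C1 is a stereocentre in the product, drawn in one configuration.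

Throughout this class two molecules become one; both reaction energies are differences between the separate, relaxed molecules of the two sides, product side less reactant side; a single level serves throughout, B3LYP-D3(BJ)/def2-SVP in the gas phase, for geometries and harmonic frequencies too; 298.15 K, every species an ideal gas at 1 atm. The electronic reaction energy of this step, -6.8 kcal/mol, becomes 7.4 kcal/mol in free energy: the correction amounts to +14.2 kcal/mol. Two molecules end as one, so free motion has turned into vibration: the entropy term alone comes to +11.9 kcal/mol; the remaining +2.3 kcal/mol of the correction comes from zero-point energy and thermal enthalpy. Over all 22,021 computed steps in which two molecules become one, whatever their class, none larger than 28 non-hydrogen atoms, the median of the corrections is +18.1 kcal/mol and four in five fall between +16.1 kcal/mol and +19.7 kcal/mol; for a step whose class is not counted, that gives: electronic reaction energy plus 18.1 kcal/mol, margin 2.0 kcal/mol. The margin is too narrow for some kinds of joining, though, whose correction is only about 15 kcal/mol. The 152 steps counted for this class have their median correction at +14.3 kcal/mol, and four in five of the corrections lie between +13.6 kcal/mol and +15.3 kcal/mol; this step lies inside that range. On a further step of the class the estimate of the reaction energy in free energy is its electronic reaction energy plus 14.3 kcal/mol, give or take 1.0 kcal/mol (how far that range reaches from its median); the two margins come from how far the corrections scatter; the error of the level itself is in neither. On this step, by the count of molecules alone, -6.8 kcal/mol plus 18.1 kcal/mol gives 11.3 kcal/mol, 3.9 kcal/mol from the computed 7.4 kcal/mol: outside the count's margin of 2.0 kcal/mol. The class's rule, worked likewise: -6.8 kcal/mol plus 14.3 kcal/mol gives 7.5 kcal/mol, 0.1 kcal/mol from the computed 7.4 kcal/mol, inside the class's margin of 1.0 kcal/mol; on this step the class's rule is the closer of the two.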